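`c1ccc(O[C:3]([CH2:8][O:4][CH:7]=[CH2:6])=[CH2:9])cc1`

The bonds change within a ring of six reacting atoms at the saddle point, C3, C8, O4, C7, C6 and C9, and the optimised transition structure has this ring as a chair. The starting material `c1ccc(O[C:3]([CH2:8][O:4][CH:7]=[CH2:6])=[CH2:9])cc1` carries a vinyl ether oxygen, O4, bound to the methylene carbon C8, which in turn sits on C3, the carbon that bears the phenoxy group and the terminal methylene C9. The two open ends of this chain are C6 and C9. In the product `c1ccc(O[C:3](=[CH2:8])[CH2:9][CH2:6][CH:7]=[O:4])cc1` they are joined: C6-C9 forms, while O4-C8 breaks. The drawn structures show the remaining changes as well. C7-O4 rises to a double bond, giving the aldehyde, and C8-C3 rises to a double bond. C6-C7 drops to a single bond, and C3-C9 drops to a single bond. The phenoxy group stays on C3 throughout and takes no part in the bond changes as drawn.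

The saddle point and the minima on both sides were located at B3LYP-D3(BJ)/def2-SVP in the gas phase; every other level discussed below is a single point on those structures. Two questions are open for this case. How high is the barrier at the level of the geometries? And what does each of the other levels give for the same saddle point?

A convention is needed for the energies: unless something else is named, an energy here is an electronic energy at B3LYP-D3(BJ)/def2-SVP in the gas phase, and a barrier is counted from the reactant at its lowest located minimum. For the rearrangement the calculation finds a barrier in electronic energy above the reactant at its lowest located minimum at B3LYP-D3(BJ)/def2-SVP in the gas phase that comes to 29.0 kcal/mol. The second level with the same basis set yields a barrier in electronic energy above the reactant at its lowest located minimum at PBE0-D3(BJ)/def2-SVP//B3LYP-D3(BJ)/def2-SVP in the gas phase that comes to 32.3 kcal/mol. Next, with that basis set again, comes a barrier in electronic energy above the reactant at its lowest located minimum at ωB97X-D/def2-SVP//B3LYP-D3(BJ)/def2-SVP in the gas phase that comes to 36.4 kcal/mol. The corresponding single points give a barrier in electronic energy above the reactant at its lowest located minimum at ωB97X-D/6-311+G(d,p)//B3LYP-D3(BJ)/def2-SVP in the gas phase that comes to 34.8 kcal/mol and a barrier in electronic energy above the reactant at its lowest located minimum at ωB97X-D/def2-TZVP//B3LYP-D3(BJ)/def2-SVP in the gas phase that comes to 35.8 kcal/mol. The remaining level in the set returns a barrier in electronic energy above the reactant at its lowest located minimum at M06-2X/def2-TZVP//B3LYP-D3(BJ)/def2-SVP in the gas phase that comes to 36.9 kcal/mol.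

The reaction energies are a separate matter. At the level of the geometries the step has a reaction energy in electronic energy between the separate, relaxed molecules of the two sides at B3LYP-D3(BJ)/def2-SVP in the gas phase that comes to -19.3 kcal/mol. The single points supply a reaction energy in electronic energy between the separate, relaxed molecules of the two sides at PBE0-D3(BJ)/def2-SVP//B3LYP-D3(BJ)/def2-SVP in the gas phase that comes to -19.9 kcal/mol and a reaction energy in electronic energy between the separate, relaxed molecules of the two sides at ωB97X-D/def2-SVP//B3LYP-D3(BJ)/def2-SVP in the gas phase that comes to -20.4 kcal/mol. They are joined by a reaction energy in electronic energy between the separate, relaxed molecules of the two sides at ωB97X-D/6-311+G(d,p)//B3LYP-D3(BJ)/def2-SVP in the gas phase that comes to -21.0 kcal/mol and a reaction energy in electronic energy between the separate, relaxed molecules of the two sides at ωB97X-D/def2-TZVP//B3LYP-D3(BJ)/def2-SVP in the gas phase that comes to -19.6 kcal/mol. The series closes with a reaction energy in electronic energy between the separate, relaxed molecules of the two sides at M06-2X/def2-TZVP//B3LYP-D3(BJ)/def2-SVP in the gas phase that comes to -16.1 kcal/mol.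

What remains is the shift of each barrier against the geometry's own level, taken in the same order. Set against B3LYP-D3(BJ)/def2-SVP, PBE0-D3(BJ)/def2-SVP//B3LYP-D3(BJ)/def2-SVP raises the barrier, counted from the reactant at its lowest located minimum, by 3.4 kcal/mol, both in electronic energy in the gas phase. Set against B3LYP-D3(BJ)/def2-SVP, ωB97X-D/def2-SVP//B3LYP-D3(BJ)/def2-SVP raises the barrier, counted from the reactant at its lowest located minimum, by 7.4 kcal/mol, both in electronic energy in the gas phase. Set against B3LYP-D3(BJ)/def2-SVP, ωB97X-D/6-311+G(d,p)//B3LYP-D3(BJ)/def2-SVP raises the barrier, counted from the reactant at its lowest located minimum, by 5.8 kcal/mol, both in electronic energy in the gas phase. Set against B3LYP-D3(BJ)/def2-SVP, ωB97X-D/def2-TZVP//B3LYP-D3(BJ)/def2-SVP raises the barrier, counted from the reactant at its lowest located minimum, by 6.9 kcal/mol, both in electronic energy in the gas phase. Set against B3LYP-D3(BJ)/def2-SVP, M06-2X/def2-TZVP//B3LYP-D3(BJ)/def2-SVP raises the barrier, counted from the reactant at its lowest located minimum, by 7.9 kcal/mol, both in electronic energy in the gas phase.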